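`C[NH:5][C:2](=[O:1])[C:8](O)=[CH2:7]`

Two bonds carry this step: N5-C7 forms and N5-C2 breaks. In the reactant `C[NH:5][C:2](=[O:1])[C:8](O)=[CH2:7]` the nitrogen N5 is bonded to the carbonyl carbon C2, and C2 is bonded to C8, which bears the hydroxyl group and the terminal methylene C7. In the product `C[NH:5][CH2:7][C:8](O)=[C:2]=[O:1]` the methylamino group stands on C7.

What happens to the carbon chain between the two ends? C8-C7 drops to a single bond, and C2-C8 rises to a double bond. C2 keeps its oxygen O1, so the product has two double bonds meeting at C2.

What shape does the saddle point take? N5 leaves C2 and arrives at C7, and these two carbons are both joined to C8. At the saddle point the reacting atoms N5, C2, C8 and C7 form a ring of four atoms.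

How high does the molecule have to climb to pass through that ring? A convention comes with the energies: barriers are counted from the minimum at the reactant end of the path; unless something else is named they are given in electronic energy, in the gas phase, at B3LYP-D3(BJ)/def2-SVP. The saddle point and the minima on both sides of it were optimised at B3LYP-D3(BJ)/def2-SVP, and at the geometry's own level the climb comes out as a 72.7 kcal/mol barrier in electronic energy above the minimum at the reactant end of the path at B3LYP-D3(BJ)/def2-SVP in the gas phase.

Where does the path end? For the product side the calculation finds a 44.8 kcal/mol reaction energy in electronic energy between the minima at the two ends of the path at B3LYP-D3(BJ)/def2-SVP in the gas phase.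

What does the dispersion term contribute to the barrier? With the term left out, the single points yield a 73.1 kcal/mol barrier in electronic energy above the minimum at the reactant end of the path at B3LYP/def2-SVP//B3LYP-D3(BJ)/def2-SVP in the gas phase. As for the difference, at B3LYP-D3(BJ)/def2-SVP, in electronic energy, the D3(BJ) dispersion term moves the barrier, counted from the minimum at the reactant end of the path, by 0.4 kcal/mol, which counts as about the same. The energy of the step then stands as a 44.9 kcal/mol reaction energy in electronic energy between the minima at the two ends of the path at B3LYP/def2-SVP//B3LYP-D3(BJ)/def2-SVP in the gas phase.

What does the third level say of the same structures? Here the single points arrive at a 73.2 kcal/mol barrier in electronic energy above the minimum at the reactant end of the path at ωB97M-V/def2-TZVP//B3LYP-D3(BJ)/def2-SVP in the gas phase, and the product end comes with a 41.9 kcal/mol reaction energy in electronic energy between the minima at the two ends of the path at ωB97M-V/def2-TZVP//B3LYP-D3(BJ)/def2-SVP in the gas phase.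

How does this barrier stand against the one at the geometry's own level? Set side by side, in electronic energy in the gas phase, the change from B3LYP-D3(BJ)/def2-SVP to ωB97M-V/def2-TZVP//B3LYP-D3(BJ)/def2-SVP moves the barrier, counted from the minimum at the reactant end of the path, by 0.5 kcal/mol, which counts as about the same.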